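`COC(=O)[CH:8]=[N+:4]=[N-:3].C[C:1]#[C:2]Br>>COC(=O)[C@@H:8]1[N:4]=[N:3][C:2](Br)=[C:1]1C`

`Clc1ccc([CH:8]=[N+:4]=[N-:3])cc1.C[C:1]#[C:2]Br>>C[C:1]1=[C:2](Br)[N:3]=[N:4][C@H:8]1c1ccc(Cl)cc1`

The two reactions drawn here belong to one class: read from left to right, each is a 1,3-dipolar cycloaddition of a diazo compound to an alkyne.

One group is all that changes, and it sits on C8, the diazo carbon: the methoxycarbonyl member carries an ester group there, bonded through its carbonyl carbon, and the 4-chlorophenyl member carries a benzene ring, bonded through a ring carbon, with chlorine on the ring carbon opposite. C8 is itself a reacting atom, one that gains a bond. Everything else is shared. In each diazo compound C8 also holds one hydrogen and is double-bonded to N4, the central nitrogen with the formal plus charge, and N4 is bonded to N3, the terminal nitrogen with the formal minus charge. The partner in both is the same alkyne: C1 bears a methyl group, C2 bears a bromine, and C1-C2 is the triple bond. Two bonds form, C8-C1 and N3-C2, and nothing is drawn as breaking outright. C8-N4 drops to a single bond, and C1-C2 becomes a double bond. Each product is a neutral ring of five atoms, C8, N4, N3, C2 and C1, with a double bond between N3 and N4 and another between C1 and C2. Bromine stays on C2, methyl on C1, and C8 keeps its hydrogen and the varied group as a ring carbon with four single bonds.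

One set of geometries, from B3LYP-D3(BJ)/def2-SVP, serves both levels; both members' barriers are counted from the separated molecules; the numbers compared are electronic energies in the gas phase; which barrier is the lower is said only for gaps over 1.0 kcal/mol. At B3LYP-D3(BJ)/def2-SVP, the methoxycarbonyl member has a barrier of 16.6 kcal/mol and the 4-chlorophenyl member one of 14.1 kcal/mol: the 4-chlorophenyl member has the lower barrier, by 2.5 kcal/mol. For the methoxycarbonyl member the barrier at ωB97M-V/def2-TZVP is 20.7 kcal/mol, for the 4-chlorophenyl member it is 17.3 kcal/mol; the gap is 3.4 kcal/mol, and the lower barrier is the 4-chlorophenyl member's. Going from B3LYP-D3(BJ)/def2-SVP to ωB97M-V/def2-TZVP, the barrier of the methoxycarbonyl member moves by +4.1 kcal/mol, that of the 4-chlorophenyl member by +3.2 kcal/mol; the gap, the 4-chlorophenyl member's barrier less the methoxycarbonyl member's, goes from -2.5 kcal/mol to -3.4 kcal/mol: a move of 0.9 kcal/mol. Over 327 counted pairs, made of 313 reactions of this class, a single barrier moves by a median of 3.5 kcal/mol, the gap of a pair by a median of 0.4 kcal/mol, signs left aside; eight of ten gaps stay within 1.1 kcal/mol; of the 226 pairs whose gap is called at B3LYP-D3(BJ)/def2-SVP, the order at ωB97M-V/def2-TZVP is the same in 209, the reverse in 4 and too close to call in 13; the count takes in this pair too. Should a further pair of this class come up, take the gap at B3LYP-D3(BJ)/def2-SVP as the estimate of the gap at ωB97M-V/def2-TZVP, usually to within 1.1 kcal/mol; a single barrier is another matter: its median move, 3.5 kcal/mol, is at least twice the gap's, 0.4 kcal/mol; the 1.1 kcal/mol comes from the spread of the gaps' moves and says nothing of the error of either level. For this pair the gap's move is 0.9 kcal/mol: within the 1.1 kcal/mol that covers eight cases of ten; the 4-chlorophenyl member has the lower barrier at B3LYP-D3(BJ)/def2-SVP and at ωB97M-V/def2-TZVP alike: the order holds.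

How often such an estimate holds was counted on some computed cases of the class; for further cases it may hold less often.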